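What could the forecaster see? The structures, the bonds that change, the method and the question. What could it not see? Any computed value. I start from the same place.

The reactant is `C1CC(/[CH:5]=[CH:6]/[O:1][CH2:3][CH:8]=[CH2:2])C1`. I walk along it. A cyclobutyl ring hangs on C5. C5 is double-bonded to C6. C6 carries O1. O1 is tied to the methylene carbon C3. Then comes C8, double-bonded to the terminal carbon C2. The product is `C1CC([C@H:5]([CH2:2][CH:8]=[CH2:3])[CH:6]=[O:1])C1`. There C5 carries the ring, the aldehyde carbon C6 and the carbon C2.

I commit to the bookkeeping. C5-C2 forms. O1-C3 breaks. C6-O1 rises to a double bond. C3-C8 rises to a double bond. C5-C6 drops to a single bond. C8-C2 drops to a single bond. The reacting atoms form a ring of six atoms, and on this path its shape is a boat.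

Now the forecast. The forecaster reasoned that the two allyl-type fragments of a boat would stand eclipsed, which should cost repulsion and overlap against a chair. It expected the boat barrier to lie above what a chair would give. The forecaster thought the cyclobutyl group on C5 would give some support to radical-like character there and would also get in the way, and it expected the two effects to cancel roughly. It reasoned that the four-membered ring would take no part. So it started from the chair barrier it assumed for the parent ether, and it expected the boat penalty to come on top.

For the geometry, the forecaster thought the breaking side would be further along than the forming side. It expected O1-C3 to be stretched and C5-C2 to be still long. It reasoned that a boat should be somewhat looser than a chair. The forecaster judged from its two guessed lengths and the ordinary lengths of these bonds that the transition state should lie about midway, and it guessed central.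

Now the calculation. I take the geometry before the energy. I begin with the new carbon-carbon bond. The optimised saddle point has C5-C2 at 2.45 Å at the transition state, and the same bond ends as C5-C2 at 1.53 Å at the product end of the path. The blind forecast of 2.30 Å for C5-C2 at the transition state was 0.15 Å too short, which counts as a hit.

Next the carbon-oxygen bond. It starts as O1-C3 at 1.42 Å at the reactant end of the path, and the saddle point has O1-C3 at 2.00 Å at the transition state. On this length, the forecast of 1.95 Å for O1-C3 was 0.05 Å too short, which counts as a hit.

The saddle point carries a single imaginary frequency of 389i cm-1. I look at what moves in that mode: of the stretching of the two forming and breaking bonds in the imaginary mode, O1-C3 makes up 61%.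

How far have the bonds come? I need a convention for that: the bond orders are of Wiberg's kind, in the IAO basis and the charges are IAO charges, at B3LYP-D3(BJ)/def2-SVP. For the breaking bond, O1-C3 has made 61% of its change in bond order at the transition state. For the forming bond, C5-C2 has made 28% of its change in bond order. I also note that on average the two forming and breaking bonds stand at 44% of their change in bond order. As to where the saddle point lies on the path, the blind forecast that the transition state would be central holds: the saddle point is central.

The energy is left. The convention: unless something else is named, an energy here is an electronic energy at M06-2X/def2-TZVP on geometries from B3LYP-D3(BJ)/def2-SVP in the gas phase, and a barrier is counted from the minimum at the reactant end of the path. The step ends with a -15.6 kcal/mol reaction energy in electronic energy between the minima at the two ends of the path at M06-2X/def2-TZVP//B3LYP-D3(BJ)/def2-SVP in the gas phase. The climb to the boat saddle point comes out as a 37.6 kcal/mol barrier in electronic energy above the minimum at the reactant end of the path at M06-2X/def2-TZVP//B3LYP-D3(BJ)/def2-SVP in the gas phase. The blind forecast of 34.0 kcal/mol for the barrier in electronic energy above the minimum at the reactant end of the path at M06-2X/def2-TZVP//B3LYP-D3(BJ)/def2-SVP in the gas phase was 3.6 kcal/mol too low.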